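I begin with the drawing: `F/[CH:6]=[CH:2]/[CH:4]=[CH2:8].Fc1cc(F)cc([CH:7]=[O:3])c1>>Fc1cc(F)cc([C@@H:7]2[C@@H:6](F)[CH:2]=[CH:4][CH2:8][O:3]2)c1`. The forecaster thought the aldehyde would be a weak reactant here. That is the first thought, and I hold on to it while I read the structures.

The step drawn here, read from left to right, is a hetero-Diels-Alder reaction of a diene with a heterodienophile.

Partner A is `[CH2:8]=[CH:4]/[CH:2]=[CH:6]/F`, which bears C2, C4, C6 and C8, and partner B is `[O:3]=[CH:7]c1cc(F)cc(F)c1`, which bears O3 and C7.

I read the atoms one by one. C6 bears the fluorine. C8 is the methylene end of the chain. C7 is the aldehyde carbon, and it bears the ring with two fluorines. O3 is the carbonyl oxygen. Two bonds must form, so I name them: C6-C7 forms, and C8-O3 forms. The product ring holds six atoms: O3, C7, C6, C2, C4 and C8. C2-C4 rises to a double bond. C6-C2 drops to a single bond. C4-C8 drops to a single bond. C7-O3 drops to a single bond. That is the bookkeeping, and I can commit to it from the drawing alone.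

Now I go back to the forecaster's line of thought. The forecaster reasoned that the carbonyl pi bond would be strong and polarised. It assumed that no acid would activate the oxygen. The forecaster thought the two ring fluorines would pull density from C7 and help a little. It thought the fluorine on C6 would make that end less willing to give electrons. The forecaster concluded that the step would be slow without a catalyst. It expected a further penalty in free energy from bringing two molecules together. That settles its estimate of the barrier.

Next come the lengths. The forecaster pictured C7 as the electron-poor partner of the diene terminus C6. It expected C6-C7 to be the shorter forming bond at the transition state, and it expected C8-O3 to be noticeably longer. The forecaster judged that both bonds would be partly made. It concluded that the transition state would sit in the middle of the path.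

I leave the forecast there and turn to the calculation. How high is the climb? The setting, unless another is named: free energy (harmonic, 1 atm), ωB97M-V/def2-TZVP//B3LYP-D3(BJ)/def2-SVP, the gas phase, with a barrier measured from the separated molecules. The path has a single stage. I start with the electronic energy, where the calculation has a 20.6 kcal/mol barrier above the separated molecules, in electronic energy at B3LYP-D3(BJ)/def2-SVP in the gas phase. I move on to free energy across the levels. With the saddle point and the minima on both sides kept as optimised at B3LYP-D3(BJ)/def2-SVP, the barrier in free energy (harmonic, 1 atm) above the separated molecules in the gas phase comes to 35.7 kcal/mol at B3LYP-D3(BJ)/def2-SVP, 43.4 kcal/mol at B3LYP/6-31G(d), 37.2 kcal/mol at M06-2X/6-31G(d), 43.6 kcal/mol at ωB97X-D/def2-TZVP and 41.7 kcal/mol at ωB97M-V/def2-TZVP. The blind forecast of 32.0 kcal/mol for the barrier in free energy (harmonic, 1 atm) above the separated molecules at ωB97M-V/def2-TZVP//B3LYP-D3(BJ)/def2-SVP in the gas phase was 9.7 kcal/mol too low.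

I note where the path ends. The two sides are separated by a reaction energy that comes to -7.5 kcal/mol between the separate, relaxed molecules of the two sides, in free energy (harmonic, 1 atm) at ωB97M-V/def2-TZVP//B3LYP-D3(BJ)/def2-SVP in the gas phase.

What does the climb cost each molecule? The electronic distortion energy of partner A at B3LYP-D3(BJ)/def2-SVP in the gas phase, 27.9 kcal/mol, is larger than that of partner B, 11.2 kcal/mol. Set against those costs stands an electronic interaction energy of -18.4 kcal/mol between the two distorted partners at the transition state at B3LYP-D3(BJ)/def2-SVP in the gas phase. I also want the orbitals on record. The gap from the HOMO of partner A to the LUMO of partner B at B3LYP-D3(BJ)/def2-SVP, 4.1 eV, is smaller than the gap from the HOMO of partner B to the LUMO of partner A at B3LYP-D3(BJ)/def2-SVP, 6.5 eV.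

Now I look at the saddle point itself. The reacting atoms form a ring of six atoms there, in the exo shape, and the optimised structure has a single imaginary frequency of 544i cm-1. I take the carbon-carbon bond and find a C6-C7 distance of 2.14 Å at the transition state. The forecast of 2.10 Å for C6-C7 was 0.04 Å too short, which counts as a hit. I take the carbon-oxygen bond and find a C8-O3 distance of 1.93 Å. The forecast of 2.30 Å for C8-O3 was 0.37 Å too long. For scale, the computed path ends with a C6-C7 distance of 1.54 Å at the product end of the path and a C8-O3 distance of 1.41 Å.

One question remains: how far have the two bonds come? By bond order is meant the Wiberg bond order in the IAO basis, by charge the IAO charge, at B3LYP-D3(BJ)/def2-SVP. The saddle point carries C6-C7 with a bond order of 0.40 at the transition state and C8-O3 with a bond order of 0.43. The two forming bonds have made 43% of their change in bond order on average. The calculation also assigns a synchronicity of 0.97 at the transition state. The blind forecast that the transition state would be central holds: this is a central transition state.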